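`C[C:2](N)(N[CH:8]=[O:1])[CH:3]=O`

Which bonds have to be made and broken? They lie among the labelled atoms C2, C3, C8 and O1 of the reaction `C[C:2](N)(N[CH:8]=[O:1])[CH:3]=O>>C[C:2]1(N)N[CH:8]1[O:1][CH:3]=O`.

The steps of one class all share one pattern of changing bonds between the same elements; in this step a carbon-carbon bond forms, a carbon-oxygen bond forms, a carbon-carbon bond breaks and a carbon-oxygen double bond becomes a single bond; the members are steps that start from one molecule, taken from two public data sets and computed anew. In the steps of one class the same bonds change and the same ones share an atom; the members have at most 10 non-hydrogen atoms.

What sits at the reacting atoms in the reactant? C2 carries four groups: a methyl group, an amino group, the formyl carbon C3, and the nitrogen of a formamide unit. That nitrogen bears one hydrogen and the second formyl carbon, C8, whose double bond runs to O1. C3 and C8 each bear one hydrogen, and C3 has its own carbonyl oxygen.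

Which changes join which atoms? Two bonds form and one breaks. C2-C8 forms between the two carbons attached to the formamide nitrogen. C3-O1 forms between the formyl carbon on C2 and the amide oxygen. C2-C3 breaks, and C8-O1 drops to a single bond. At the saddle point the reacting atoms C2, C3, O1 and C8 form a ring of four atoms.

What is new in the product? The molecule `C[C:2]1(N)N[CH:8]1[O:1][CH:3]=O` has a three-membered ring of C2, C8 and the nitrogen. C8 now bears O1, which links it to C3 as a formate ester.

Gas phase, electronic energies, barriers from the minimum at the reactant end of the path; the geometries come from B3LYP-D3(BJ)/def2-SVP.

The barrier of this step: 88.0 kcal/mol at B3LYP-D3(BJ)/def2-SVP; 84.6 kcal/mol at ωB97M-V/def2-TZVP; the move, -3.4 kcal/mol. Eight of ten of the 119 steps of its class computed alike show a move between -3.0 kcal/mol and +3.2 kcal/mol, with a median of -0.3 kcal/mol: this step lies under the lower end of that span. A small median move, -0.3 kcal/mol: the allowance is what to mind; the barrier at ωB97M-V/def2-TZVP of a next step computed alike is estimated by its barrier at B3LYP-D3(BJ)/def2-SVP with the class's median added, give or take 3.5 kcal/mol: the sum lay that near in eight of ten or more of the steps counted. Taken as it is, this step's barrier at B3LYP-D3(BJ)/def2-SVP misses the one at ωB97M-V/def2-TZVP by 3.4 kcal/mol; the class's median added gives a sum of 87.7 kcal/mol, 3.1 kcal/mol away: within the allowance; the allowance is the greater distance from the median to an end of the span, so a step past the end nearer the median may still lie within it. The 119 steps counted include this step.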